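Student: Take `FC(c1cc2c(cc1)n(Cc1cc(ccc1)F)c(n2)[C@@H]([NH2+:3][C@:10](Oc1ccccc1)(C)[O-:6])CCC)(F)F.c1c[nH:9][c:11](cc1)=[O:1]>>Fc1cccc(Cn2c3ccc(cc3nc2[C@H](CCC)[NH:3][C@:10]([OH:6])(Oc2ccccc2)C)C(F)(F)F)c1.[OH:1][c:11]1[n:9]cccc1`: how large is the barrier, and how far are N3-H3 and N9-H9 stretched at the transition state?

Tutor: The forecaster's first thought was that the pyridone would sit tightly against the adduct through two strong contacts. It expected hardly any reorganisation to be needed on that account. It also expected an early step, since light atoms should have to move along short, compressed contacts. From these two reasons the forecaster guessed a value for the barrier.

Then came the two protons. The alkoxide oxygen O6 should be the most demanding partner, so it should pull H9 first. The forecaster pictured H9 near the middle of its span between N9 and O6 in the transition structure. The carbonyl oxygen O1 should become a good base only once the pyridone had begun to lose H9, so H3 should move second. The forecaster expected a moderate stretch of N3-H3 for that reason.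

Now let us read the drawing patiently. In the reactants, N3 carries H3 and a positive charge, and O6 carries a negative charge. Both are attached to C10, which also bears a methyl group and a phenoxy group. The propyl chain, the trifluoromethyl group and the fluorobenzyl group stay as they are on both sides of the arrow. In the six-membered ring of the pyridone, N9 carries H9 and C11 carries O1. In the products, the former H9 sits on O6 and the former H3 sits on O1, and neither molecule bears a formal charge. As drawn, O6-H9 and H3-O1 form, while N3-H3 and N9-H9 break.

What happens here is a proton relay through 2-pyridone that turns a zwitterionic tetrahedral adduct into the neutral one.

Now to the calculation. Behind energies and geometries stands a neural network potential, OrbMol v2. Barriers count from the minimum on the reactant side, in gas-phase electronic energy, save where noted; at the reactant end the molecules lie together as a single complex.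

Your first question concerns the height, and the step has to clear a 5.3 kcal/mol barrier. The blind forecast of 2.5 kcal/mol for the barrier lies 2.8 kcal/mol under the calculated value. For the step as a whole, the computation finds a -4.2 kcal/mol reaction energy, from start to end of the path, with the products together as one complex. One initial conformer stands behind the barrier.

Let us look inside the saddle point next. The bond orders are Wiberg's, taken from GFN2-xTB. Take the two bonds that form. O6-H9 at the saddle point, 1.40 Å, is longer than H3-O1, 1.18 Å. For comparison, the computation returns O6-H9 measuring 1.00 Å at the path's product end and H3-O1 at 0.99 Å at the path's product end. The same two bonds carry an O6-H9 bond order of 0.25 at the saddle and an H3-O1 bond order of 0.47. The two bonds that break carry an N3-H3 bond order of 0.39 and an N9-H9 bond order of 0.64. Beyond these, the structure has a C10-O6 bond order of 1.17 and an O1-C11 bond order of 1.31.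

Now your second question, on the stretching. For the proton on N3, the calculation shows N3-H3 measuring 1.05 Å at the start of the path and N3-H3 at 1.33 Å in the transition structure. The guess of 1.17 Å for N3-H3 is 0.16 Å shorter than the calculated value.

For the proton on the pyridone, the computed structure shows N9-H9 of length 1.04 Å at the path's start. N9-H9 in the transition structure, 1.13 Å, is shorter than N3-H3, 1.33 Å. The blind forecast of 1.32 Å for N9-H9 in the transition state is 0.19 Å longer than the calculated value. The guess that H9 would move first and H3 second did not hold, since H3 is further along at the saddle point. The potential was built to copy ωB97M-V/def2-TZVPD. The energy of the saddle point was lowered by three tenths of a kcal/mol, to agree with DFT on related steps.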